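What changes in this step, and what stands on each side of it?

Start with the groups at the reacting atoms in the drawing: `CO[CH2:8][CH2:1][O:6][CH:9]=[O:5]>>CO[CH:8]=[CH2:1].[O:6]=[CH:9][OH:5]`. C8 carries a methoxy group and the hydrogen H8, and its neighbour C1 carries the oxygen O6 of a formate ester. The step drawn here, read from left to right, is an ester pyrolysis (syn elimination of an acid from a carboxylic or carbonic ester).

On the left stands one molecule, the formate ester. On the right stand two molecules, methyl vinyl ether and formic acid. The new bond on the product side is H8-O5: H8 passes from C8 to O5, the carbonyl oxygen of the formyl group. The bonds gone are H8-C8 and C1-O6. C8-C1 rises to a double bond, which gives the vinyl ether. O6-C9 rises to a double bond and C9-O5 drops to a single bond, which gives the acid. At the transition state the reacting atoms H8, C8, C1, O6, C9 and O5 form a ring of six atoms.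

By reaction energy is meant the difference between the separate, relaxed molecules of the two sides; electronic energies in the gas phase are used throughout; the two levels differ in how the energy is computed, not in the structures: the geometries are those of B3LYP-D3(BJ)/def2-SVP. This step's reaction energy is 14.6 kcal/mol at B3LYP-D3(BJ)/def2-SVP and 9.6 kcal/mol at B3LYP-D3(BJ)/def2-TZVP, a shift of -5.0 kcal/mol. In this class, with 220 steps counted, shifts run from -6.3 kcal/mol to -4.7 kcal/mol in eight cases of ten, with a median of -5.3 kcal/mol; among those counted, this step lies inside that span. For a further step of this class, the estimate of the reaction energy at B3LYP-D3(BJ)/def2-TZVP is the value at B3LYP-D3(BJ)/def2-SVP less 5.3 kcal/mol, allowing 1.0 kcal/mol, that span's farthest reach from its median; it is the shift's spread that the margin measures: how near either level comes to the true value is another matter. Applied to this step, the rule turns 14.6 kcal/mol into 9.3 kcal/mol (less 5.3 kcal/mol), where B3LYP-D3(BJ)/def2-TZVP gives 9.6 kcal/mol, a gap of 0.3 kcal/mol, inside the margin.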